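Two bonds have to be made in `C[N-:6][N+:7]#[C:9]C(F)(F)F.CCC[C:8]#[C:1]C>>CCC[c:8]1[n:6](C)[n:7][c:9](C(F)(F)F)[c:1]1C`: C9-C1 and N6-C8. None has to be broken. The five-membered ring on the right keeps C1-C8, C9-N7 and N7-N6 as bonds. On the left, N6 carries the negative formal charge and a methyl group, N7 carries the positive formal charge, and C9 bears the trifluoromethyl group. In the alkyne, C8 bears the propyl chain and C1 a methyl group. The new ring joins the two ends of the three-atom unit, N6 and C9, to the two ends of the triple bond.

The step drawn here, read from left to right, is a 1,3-dipolar cycloaddition of a nitrile imine to an alkyne.

How high is the barrier of this step, and which number deserves that name? How far does the answer move with the kind of energy, and how far with the level of theory on the same geometries?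

The setting, unless another is named: electronic energy, ωB97M-V/def2-TZVP//B3LYP-D3(BJ)/def2-SVP, the gas phase, with a barrier measured from the separated molecules. For the saddle point of this step, the calculation gives a barrier of 10.0 kcal/mol at ωB97M-V/def2-TZVP//B3LYP-D3(BJ)/def2-SVP in the gas phase, in electronic energy, above the separated molecules.

Now the kinds of energy, one after another. Zero-point energy is the opening entry, and the same saddle point carries a barrier of 10.8 kcal/mol at ωB97M-V/def2-TZVP//B3LYP-D3(BJ)/def2-SVP in the gas phase, in electronic energy with zero-point energy, above the separated molecules. Going from electronic energy to electronic energy with zero-point energy at B3LYP-D3(BJ)/def2-SVP in the gas phase moves the barrier, counted from the separated molecules, by 0.8 kcal/mol: the two values count as about the same. Enthalpy comes next, with a barrier of 10.4 kcal/mol at ωB97M-V/def2-TZVP//B3LYP-D3(BJ)/def2-SVP in the gas phase, in enthalpy, above the separated molecules. Going from electronic energy to enthalpy at B3LYP-D3(BJ)/def2-SVP in the gas phase moves the barrier, counted from the separated molecules, by 0.4 kcal/mol: the two values count as about the same.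

Free energy is the following entry, and here the computed value is a barrier of 25.6 kcal/mol at ωB97M-V/def2-TZVP//B3LYP-D3(BJ)/def2-SVP in the gas phase, in free energy (harmonic, 1 atm), above the separated molecules. Going from electronic energy to free energy (harmonic, 1 atm) at B3LYP-D3(BJ)/def2-SVP in the gas phase raises the barrier, counted from the separated molecules, by 15.6 kcal/mol.

The treatment of low modes after Grimme places the entropy of each vibration between that of a harmonic oscillator and that of a free rotor, closer to the rotor the softer the vibration, while zero-point energy and enthalpy stay harmonic. This treatment yields a barrier of 25.4 kcal/mol at ωB97M-V/def2-TZVP//B3LYP-D3(BJ)/def2-SVP in the gas phase, in free energy (low modes after Grimme, 1 atm), above the separated molecules. Going from electronic energy to free energy (low modes after Grimme, 1 atm) at B3LYP-D3(BJ)/def2-SVP in the gas phase raises the barrier, counted from the separated molecules, by 15.4 kcal/mol.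

The standard state remains as a further choice. The harmonic route then arrives at a barrier of 23.7 kcal/mol at ωB97M-V/def2-TZVP//B3LYP-D3(BJ)/def2-SVP in the gas phase, in free energy (harmonic, 1 M), above the separated molecules. The route with low modes after Grimme arrives at a barrier of 23.5 kcal/mol at ωB97M-V/def2-TZVP//B3LYP-D3(BJ)/def2-SVP in the gas phase, in free energy (low modes after Grimme, 1 M), above the separated molecules. Going from electronic energy to free energy (low modes after Grimme, 1 M) at B3LYP-D3(BJ)/def2-SVP in the gas phase raises the barrier, counted from the separated molecules, by 13.5 kcal/mol.

What happens when the geometries stay as they are and the method of the single energy changes? Level after level on the same structures (the saddle point and the minima on both sides, from B3LYP-D3(BJ)/def2-SVP), the barrier in electronic energy above the separated molecules in the gas phase reads 5.3 kcal/mol at B3LYP-D3(BJ)/def2-SVP, 11.5 kcal/mol at B3LYP/6-31G(d), 9.6 kcal/mol at M06-2X/6-311+G(d,p) and 10.0 kcal/mol at ωB97M-V/def2-TZVP. Two comparisons start from the level of the geometries. In one of them, going from B3LYP-D3(BJ)/def2-SVP to B3LYP/6-31G(d)//B3LYP-D3(BJ)/def2-SVP, in electronic energy in the gas phase, raises the barrier, counted from the separated molecules, by 6.2 kcal/mol. In the other, going from B3LYP-D3(BJ)/def2-SVP to M06-2X/6-311+G(d,p)//B3LYP-D3(BJ)/def2-SVP, in electronic energy in the gas phase, raises the barrier, counted from the separated molecules, by 4.3 kcal/mol.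

Where does the step lead? Its end point is the ring of `CCCc1c(C)c(C(F)(F)F)nn1C`. The step has a -107.1 kcal/mol reaction energy at B3LYP-D3(BJ)/def2-SVP in the gas phase, in electronic energy, between the minima at the two ends of the path. The path shows a -111.6 kcal/mol reaction energy at ωB97M-V/def2-TZVP//B3LYP-D3(BJ)/def2-SVP in the gas phase, in electronic energy, between the minima at the two ends of the path.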